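`C=C/[CH:8]=[C:6](c1cccc(C#N)c1)\[CH:7]=[CH:2]/[CH3:3]>>C=C[CH2:8]/[C:6](c1cccc(C#N)c1)=[CH:7]\[CH:2]=[CH2:3]`

`C=C/[CH:8]=[C:6](CC)\[CH:7]=[CH:2]/[CH3:3]>>C=C[CH2:8]/[C:6](CC)=[CH:7]\[CH:2]=[CH2:3]`

One class holds both reactions shown: taken from left to right as drawn, either one is a [1,5]-sigmatropic hydrogen shift.

Same in both reactions: a chain of five carbons, C3, C2, C7, C6 and C8, with a vinyl group on C8 and one substituent on C6. That substituent is what separates the 3-cyanophenyl member from the ethyl member.

Left-hand side of each member: an open-chain triene, with double bonds between C6 and C8 and between C2 and C7, plus the vinyl double bond. C3 is a methyl carbon and carries H3. Right-hand side of each member: an open-chain isomer in which C8 is a methylene carbon carrying the former H3, set between the vinyl group and C6, and C3 is a methylene end.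

The bond changes are the same for both members. H3-C8 forms and H3-C3 breaks. C3-C2 rises to a double bond, and so does C7-C6. C2-C7 drops to a single bond, and so does C6-C8.

Now the changed group. The 3-cyanophenyl member has a benzene ring joined to C6 through a ring carbon. The cyano group lies further off, at the ring position meta to that carbon. The ethyl member has an ethyl group joined to C6 through its methylene carbon. On both sides of both members the group sits on C6, itself an atom whose bonds change. C6 is next to C8, the atom that holds H3 on the right-hand side, and three bonds from C3.

Neither kind of energy has structures of its own: structures and harmonic frequencies are those of B3LYP-D3(BJ)/def2-SVP; right-hand side less left-hand side, taken between the reactant and the product, each at its lowest located minimum: that is either member's reaction energy; the four reaction energies are computed at B3LYP-D3(BJ)/def2-SVP for the gas phase; reaction energies are ranked with their signs, the more negative being the lower, and not ranked at 1.0 kcal/mol or less apart; in the free energies the temperature is 298.15 K and each molecule is an ideal gas at 1 atm.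

The 3-cyanophenyl member has a reaction energy of 5.3 kcal/mol in electronic energy, the ethyl member one of 4.3 kcal/mol: a difference of 1.0 kcal/mol, too close to call.

In free energy the 3-cyanophenyl member shows a reaction energy of 5.4 kcal/mol, the ethyl member one of 3.7 kcal/mol; the two differ by 1.7 kcal/mol, with the ethyl member the lower.

The difference, the ethyl member's reaction energy less the 3-cyanophenyl member's, is what a formal exchange would cost or give: the ethyl member's reaction forwards together with the 3-cyanophenyl member's backwards.

Between electronic energy and free energy the shifts in reaction energy are +0.1 kcal/mol for the 3-cyanophenyl member, -0.6 kcal/mol for the ethyl member; with its sign, the difference is -1.0 kcal/mol before and -1.7 kcal/mol after the change, 0.7 kcal/mol apart.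

For 146 counted pairs from 105 reactions of the class, by size, reaction energies shift by 0.4 kcal/mol in the median and differences change by 0.4 kcal/mol; eight in ten differences change by no more than 0.8 kcal/mol; of 81 pairs with a lower member in electronic energy, that member is still the lower in free energy in 66, the other one in none, and the call is too close in 15; the pairs counted for the class include this pair.

For one more pair from the class, the difference in electronic energy serves as the estimate in free energy, to within 0.8 kcal/mol eight times out of ten; the lower member stays the lower in 66 of 81 pairs that can be ranked; in this class one reaction energy alone shifts no more than a difference changes: 0.4 kcal/mol against 0.4 kcal/mol in the median; what is measured is the change of the kind of energy, not the error of the harmonic treatment.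

This pair's own difference changes by 0.7 kcal/mol between the two settings, within the rule's 0.8 kcal/mol; in electronic energy no lower member can be named, while in free energy the ethyl member lies lower.

How often such an estimate holds was counted on some computed cases of the class; for further cases it may hold less often.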